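A: Which bonds have to be made and which broken in `O=[N+]([O-])c1cccc([C:7]#[CH:8])c1.C1CO[BH:6]O1>>O=[N+]([O-])c1cccc([C:7](=[CH2:8])[B:6]2OCCO2)c1`?

B: Two bonds have to be made, C7-B6 and C8-H6, and one has to be broken, B6-H6. As drawn, from left to right, this step is a hydroboration of an alkyne by a free monomeric borane, boron and hydrogen adding to one side over four centres. Let us take the left side one molecule at a time. One molecule, `[CH:8]#[C:7]c1cccc([N+](=O)[O-])c1`, is a benzene ring with a nitro group and an ethynyl group meta to each other. The nitro nitrogen, bonded to the ring, has a formal plus charge, and one of its oxygens has a formal minus charge. C7 is the alkyne carbon bonded to the ring, and it carries no hydrogen. C8 is the terminal alkyne carbon, and it carries one hydrogen. The other molecule, `[BH:6]1OCCO1`, is a five-membered ring of one boron, two oxygens and two methylene carbons, with both oxygens bonded to the boron. That boron is B6, and outside the ring it carries H6. On the right stands a single molecule, `[CH2:8]=[C:7]([B:6]1OCCO1)c1cccc([N+](=O)[O-])c1`, an alkene. H6 leaves B6 and passes to C8, which carries two hydrogens on this side and forms a methylene end. C7 is bonded to the benzene ring, to C8 and to B6, and it still has no hydrogen. C7-C8 is a triple bond on the left and a double bond on the right. C7 and C8 each have two neighbours on the left and three on the right. In place of H6, B6 has C7 as its third neighbour.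

By reaction energy is meant the difference between the separate, relaxed molecules of the two sides; one set of geometries, optimised at B3LYP-D3(BJ)/def2-SVP, serves both levels; all energies are electronic energies in the gas phase. This step's reaction energy reads -52.7 kcal/mol at B3LYP-D3(BJ)/def2-SVP and -47.5 kcal/mol at B3LYP-D3(BJ)/def2-TZVP: the reaction energy shifts by +5.2 kcal/mol. Over 155 counted steps of this class, the shift has a median of +4.6 kcal/mol, eight of ten from +4.1 kcal/mol to +5.4 kcal/mol; among those counted, this step lies inside that span. For a further step of this class, add 4.6 kcal/mol to the value at B3LYP-D3(BJ)/def2-SVP, and the result estimates that step's reaction energy at B3LYP-D3(BJ)/def2-TZVP, usually to within 0.8 kcal/mol, as far as that span reaches from the median; the margin tells how well the one level can stand in for the other in this class, not how accurate either is. Worked on this step, -52.7 kcal/mol plus 4.6 kcal/mol makes -48.1 kcal/mol, against -47.5 kcal/mol at B3LYP-D3(BJ)/def2-TZVP; the two values lie 0.6 kcal/mol apart, inside the margin; without the median shift the two values lie 5.2 kcal/mol apart.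

How often such an estimate holds was counted on some computed cases of the class; for further cases it may hold less often.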